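`[H]/N=C\[CH:6](C)[CH:7](O)[C-:5]=[NH2+:2]`

Which bonds have to be made and broken between C5, C6 and C7 in `[H]/N=C\[CH:6](C)[CH:7](O)[C-:5]=[NH2+:2]>>[H]/N=C\[CH:6](C)/[C:5]([NH2:2])=[CH:7]\O`? Sorted by what happens to the bonds, this step stands with steps that start from one molecule, from a public data set, recomputed alike, in which likewise a carbon-carbon bond forms, a carbon-carbon bond breaks, a carbon-carbon single bond becomes a double bond and a carbon-nitrogen double bond becomes a single bond. The class takes in which changing bonds share an atom and leaves out all else in a structure; in size the members go up to 10 non-hydrogen atoms.

C6-C5 has to form and C6-C7 has to break. C5 and C7 are neighbours in the reactant, joined by a single bond, and of these two atoms C6 is bonded to C7 alone.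

What is the reactant? It is an open-chain molecule, neutral overall, with two formal charges. C5 carries the negative charge and N2 the positive one, and these two atoms are double-bonded. N2 bears two hydrogens, and C5 bears none. C7 bears a hydroxyl group and one hydrogen. C6 bears one hydrogen, a methyl group and an imine carbon, whose nitrogen carries one hydrogen.

What is new in the product? C5-N2 drops to a single bond and C5-C7 rises to a double bond. C5 now bears C6 and an amino group, C7 bears the hydroxyl group and one hydrogen beside that double bond, and no formal charge remains.

What shape do the reacting atoms take at the saddle point? C5, C6 and C7 form a three-membered ring there, and N2 lies outside it.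

The geometries come from B3LYP-D3(BJ)/def2-SVP; the barriers, electronic energies in the gas phase, count from the minimum at the reactant end of the path. The barrier of this step: 33.8 kcal/mol at B3LYP-D3(BJ)/def2-SVP; 38.3 kcal/mol at ωB97M-V/def2-TZVP; the move, +4.5 kcal/mol. The 137 steps of its class computed alike show +3.5 kcal/mol in the median for that change, eight of ten between +1.8 kcal/mol and +5.4 kcal/mol: this step lies inside that span. Take the barrier at B3LYP-D3(BJ)/def2-SVP of a next step computed alike and add the median of its class; the barrier at ωB97M-V/def2-TZVP should lie within 1.9 kcal/mol of that: eight of ten or more of the counted steps lay inside. Left as it stands, this step's 33.8 kcal/mol at B3LYP-D3(BJ)/def2-SVP lies 4.5 kcal/mol from its barrier at ωB97M-V/def2-TZVP; the sum with the median, 37.3 kcal/mol, is 1.0 kcal/mol off, within the allowance. This step is one of the 137 steps counted.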